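The question is which bonds change in the step `CO[C:7]1=[N:6][C:8](=O)[O:4]C1>>CO[C:7]1([N:6]=[C:8]=O)C[O:4]1`, and what its barrier says for a next step of the same class. What is called its class here: steps of two public data sets, computed anew, whose bonds form, break and change in order between the same elements and in the same pattern as this one's. C7-O4 has to be made and C8-O4 has to be broken. In the same step C7-N6 drops to a single bond and C8-N6 rises to a double bond. The reactant is one neutral molecule, and the step involves no partner: reactant and product are isomers. Its five-membered ring runs through O4, C8, N6, C7 and an unlabelled methylene carbon, which closes the ring back to O4. C8 is a carbonyl carbon, with a doubly bonded oxygen outside the ring and single bonds to O4 and N6. N6 bears no hydrogen and carries its double bond to C7. C7 bears a methoxy group through that group's oxygen and has a single bond to the methylene carbon. O4 has no substituent beyond its two ring bonds, to C8 and to the methylene carbon. The methoxy group stays on C7, and the bonds from the methylene carbon to C7 and to O4 stay in place throughout the step. At the saddle point the reacting atoms C7, N6, C8 and O4 form a ring of four atoms. The product holds a new three-membered ring of C7, O4 and the methylene carbon. C7 now bears the methoxy group and N6 outside that ring, and N6 and C8 make up an isocyanate group, in which C8 keeps its oxygen as a doubly bonded end. On geometries from B3LYP-D3(BJ)/def2-SVP throughout: electronic energies in the gas phase, with barriers from the minimum at the reactant end of the path. 57.3 kcal/mol at B3LYP/def2-SVP, 57.0 kcal/mol at B3LYP-D3(BJ)/def2-SVP: this step's barrier moves by -0.3 kcal/mol between the two. Eight of ten of the 72 steps of its class computed alike show a move between -1.3 kcal/mol and -0.2 kcal/mol, with a median of -0.7 kcal/mol: this step lies inside that span. What to allow for on a next step of this class computed alike: 0.6 kcal/mol around the barrier at B3LYP/def2-SVP with the class's median added, as in eight of ten or more of these steps. For this step too the sum came within the allowance: 56.6 kcal/mol, 0.4 kcal/mol from its barrier at B3LYP-D3(BJ)/def2-SVP; without the median added the miss is 0.3 kcal/mol; this step is itself among the 72 steps counted.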